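Student: What happens to this molecule when the chain on its oxygen ends up on sulfur?

Tutor: Let us begin at the reactant end of the path, with every bond as drawn, and set both structures side by side: `C[C:2]([O:8][CH2:9][C:3](c1ccncc1)=[CH2:5])=[S:4]>>C[C:2](=[O:8])[S:4][CH2:5][C:3](c1ccncc1)=[CH2:9]`. Read the left side atom by atom. C2 carries a methyl group, a double bond to S4 and a single bond to O8. O8 is bonded to the methylene carbon C9, and C9 to C3. C3 bears a six-membered ring with one nitrogen in it, and it has a double bond to the terminal methylene carbon C5. Now read the right side. S4 is bonded to C2 and to C5, O8 stands on C2 alone, and C3 has its double bond to C9. The methyl group stays on C2 and the ring stays on C3 on both sides.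

Two single bonds are at stake: S4-C5 forms and O8-C9 breaks. The bonds between them change as well: C2-O8 rises to a double bond, C9-C3 rises to a double bond, S4-C2 drops to a single bond, and C3-C5 drops to a single bond.

As drawn, from left to right, this step is a concerted [3,3] rearrangement of an O-allylic thiono compound to the S-allylic thiolo compound. The path has a single stage.

To follow the path we need its energies and its bond orders. What follows is electronic energy at B3LYP-D3(BJ)/def2-SVP in the gas phase wherever nothing else is named, with each barrier counted from the minimum at the reactant end of the path. The charges are IAO charges and the bond orders are of Wiberg's kind, in the IAO basis.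

The atoms to watch are S4 and C5 on one side, O8 and C9 on the other. At 5% of the stretch of the path in which the bonds change the electronic energy at B3LYP-D3(BJ)/def2-SVP in the gas phase is 20.2 kcal/mol above the minimum at the reactant end of the path, with S4-C5 at 2.73 Å (bond order 0.08), O8-C9 at 1.52 Å (0.83).

Where, on the stretch in which S4-C5 and O8-C9 change, does the transition state lie? The transition state comes at 33% of the stretch of the path in which the bonds change. In the calculation, the ring that S4, C2, O8, C9, C3 and C5 form at the transition state has six atoms and the shape of a chair.

How high is the barrier that S4-C5 and O8-C9 have to pass? The calculation gives a barrier of 29.2 kcal/mol at B3LYP-D3(BJ)/def2-SVP in the gas phase, in electronic energy, above the minimum at the reactant end of the path. Beside it stands a barrier of 32.8 kcal/mol at ωB97M-V/def2-TZVP//B3LYP-D3(BJ)/def2-SVP in the gas phase, in electronic energy, above the minimum at the reactant end of the path.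

How far, in bond order, do S4-C5 and O8-C9 stand at the transition state? At the transition state the two forming and breaking bonds stand, on average, at 41% of their change in bond order; under 40% counts as early and over 60% as late, so it is central; the per cent of the stretch measures something else, the place on the way.

Look once more at S4 and C9. At 98% of the stretch of the path in which the bonds change the electronic energy at B3LYP-D3(BJ)/def2-SVP in the gas phase is 5.8 kcal/mol above the minimum at the reactant end of the path, with S4-C5 at 1.96 Å (bond order 0.90), O8-C9 at 2.50 Å (0.03). From the point at 98% of that stretch the energy has 17.6 kcal/mol yet to fall to the minimum at the product end of the path. The step has a -11.8 kcal/mol reaction energy at B3LYP-D3(BJ)/def2-SVP in the gas phase, in electronic energy, between the minima at the two ends of the path.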